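`O=c1o[c:7](C(F)(F)F)[cH:2][cH:9][cH:5]1.CS[C:4]#[CH:6]>>CS[C:4]1=[CH:6][C@@H:5]2C(=O)O[C@@:7]1(C(F)(F)F)[CH:2]=[CH:9]2`

`C[c:7]1oc(=O)[cH:5][cH:9][cH:2]1.CS[C:4]#[CH:6]>>CS[C:4]1=[CH:6][C@H:5]2C(=O)O[C@:7]1(C)[CH:2]=[CH:9]2`

The pair shown is made of two reactions of a single class: each time, from left to right as drawn, a Diels-Alder reaction of a 2-pyrone with an alkyne.

One group separates the two reactions: the trifluoromethyl member has a trifluoromethyl group on C7 of the pyrone, and the methyl member has a methyl group on that atom. The left-hand side of each reaction holds two molecules: the pyrone and an alkyne, the same in both members, with a methylthio group on C4 and a hydrogen on C6. The right-hand side holds one molecule, a bridged bicycle.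

That product has two new bonds, C5-C6 and C7-C4, which tie the two alkyne carbons to two ring carbons of the pyrone. No two atoms bonded on the left-hand side are parted on the right-hand side. C6-C4 is a triple bond on the left-hand side and a double bond on the right-hand side. C5-C9 and C2-C7 each drop to a single bond, and C9-C2 rises to a double bond. The carbonyl carbon and the ring oxygen now form the bridge between C5 and C7.

The changed group stands directly on C7 on both sides, and C7 is an atom whose bonds change. On the left-hand side, C7 is bonded to the ring oxygen and C2; on the right-hand side, it also holds the new bond to C4. C4, with its methylthio group, is therefore next to the group's carbon neighbour C7 on the right-hand side. C5 lies across the pyrone ring from C7, so the group is further off from the new bond C5-C6.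

What is compared throughout is the electronic reaction energy in the gas phase; both reaction energies are defined alike: the difference between the separate, relaxed molecules of the two sides, with the left-hand side subtracted; which member has the lower, that is the more negative, reaction energy is said only for differences above 1.0 kcal/mol; reactants and products keep the structures optimised at B3LYP-D3(BJ)/def2-SVP, at whichever level their energy is computed.

The trifluoromethyl member's reaction energy at M06-2X/def2-TZVP amounts to -36.8 kcal/mol, the methyl member's to -35.1 kcal/mol; the two differ by 1.7 kcal/mol, with the trifluoromethyl member the lower.

The reaction energies at ωB97M-V/def2-TZVP are -41.0 kcal/mol (the trifluoromethyl member) and -39.5 kcal/mol (the methyl member); the difference comes to 1.5 kcal/mol, and the lower value belongs to the trifluoromethyl member.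

On paper, the methyl member's reaction forwards and the trifluoromethyl member's backwards add up to an exchange, whose energy is the methyl member's reaction energy less the trifluoromethyl member's.

As the level changes, the trifluoromethyl member's reaction energy shifts by -4.2 kcal/mol, the methyl member's by -4.4 kcal/mol; with its sign, the difference is +1.7 kcal/mol before and +1.5 kcal/mol after the change, 0.2 kcal/mol apart.

From 320 reactions of this class 550 pairs were formed and counted: one reaction energy shifts by 4.8 kcal/mol and a pair's difference by 0.5 kcal/mol (median sizes); in eight pairs out of ten the difference changes by 0.8 kcal/mol at most; a lower member is named at M06-2X/def2-TZVP in 435 pairs; at ωB97M-V/def2-TZVP that member stays lower in 402, gives way in none, and the call is too close in 33; this pair is one of the pairs counted for the class.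

If a further pair from the class is to be judged, the difference at ωB97M-V/def2-TZVP can be put equal to the one at M06-2X/def2-TZVP, a rule that is off by 0.8 kcal/mol or less eight times out of ten; in 402 of the 435 ranked pairs the lower member stays the same; one reaction energy alone shifts by 4.8 kcal/mol in the median, at least double the 0.5 kcal/mol of a difference; whether either level is right in itself, these counts do not say.

In this pair the difference changes by 0.2 kcal/mol, within the rule's 0.8 kcal/mol; the ranking is the same both times: the trifluoromethyl member lies lower at M06-2X/def2-TZVP and at ωB97M-V/def2-TZVP.

How often such an estimate holds was counted on some computed cases of the class; for further cases it may hold less often.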